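The two reactions under discussion are the bromo member, `C=C[C:7]#[N+:8][O-:6].O=C1CC[CH:3]=[C:4]1Br>>C=C[C:7]1=[N:8][O:6][C@:4]2(Br)C(=O)CC[C@H:3]12`, and the methoxycarbonyl member, `C=C[C:7]#[N+:8][O-:6].COC(=O)[C:4]1=[CH:3]CCC1=O>>C=C[C:7]1=[N:8][O:6][C@@:4]2(C(=O)OC)C(=O)CC[C@@H:3]12`.

As drawn, from left to right, either reaction is a 1,3-dipolar cycloaddition of a nitrile oxide to an alkene.

The single change between the two structures lies on C4 of the alkene: the bromo member carries a bromine atom there, and the methoxycarbonyl member carries a methyl ester group joined through its carbonyl carbon. The rest of the two drawings is common to both members. The partner of the alkene in each is one nitrile oxide, whose carbon C7 bears a vinyl group and is linked through N8 to the oxygen O6. The alkene is a cyclopentenone: a five-membered ring holding a ketone, with the ring double bond C3-C4 beside the ketone carbon, so that C4 is bonded to that carbon and C3 carries a hydrogen. In both members C7-C3 forms and O6-C4 forms. C3-C4 drops to a single bond, C7-N8 goes from a triple to a double bond, and no bond breaks. The varied group thus sits directly on a reacting atom, one of the two alkene carbons that receive a new bond. Each product is a bicycle: a new five-membered ring of C7, N8, O6, C4 and C3, an isoxazoline, is fused to the cyclopentanone along C3-C4, with the vinyl group still on C7. There C4 is bonded to O6, C3, the ketone carbon and the bromine atom or ester group.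

A barrier means, for both members, the height above the separated molecules; the geometries come from B3LYP-D3(BJ)/def2-SVP for both levels; no lower barrier is named where the two lie within 1.0 kcal/mol; electronic energy and the gas phase hold for every barrier here.

The bromo member comes to a barrier of 17.1 kcal/mol at B3LYP/def2-SVP, the methoxycarbonyl member to one of 14.8 kcal/mol; the methoxycarbonyl member's is the lower by 2.3 kcal/mol.

At B3LYP-D3(BJ)/def2-SVP one finds a barrier of 8.3 kcal/mol for the bromo member and of 5.7 kcal/mol for the methoxycarbonyl member: the two lie 2.6 kcal/mol apart, and the methoxycarbonyl member has the lower barrier.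

With the change of level the bromo member's barrier moves by -8.8 kcal/mol and the methoxycarbonyl member's by -9.1 kcal/mol; the gap, the methoxycarbonyl member's barrier less the bromo member's, goes from -2.3 kcal/mol to -2.6 kcal/mol: a move of 0.3 kcal/mol.

Over 781 counted pairs, made of 884 reactions of this class, by size, the median move is 7.6 kcal/mol for a barrier and 0.5 kcal/mol for a gap, and eight gaps of ten move by 1.2 kcal/mol or less; 420 of the pairs have a gap that is called at B3LYP/def2-SVP: at B3LYP-D3(BJ)/def2-SVP the order is kept in 353 of these, turned round in 8 and too close to call in 59; this pair is one of those counted.

Should a further pair of this class come up, the gap at B3LYP-D3(BJ)/def2-SVP is usually found within 1.2 kcal/mol of the gap at B3LYP/def2-SVP; a single barrier is another matter: its median move, 7.6 kcal/mol, is at least twice the gap's, 0.5 kcal/mol; none of these numbers says how accurate either level is.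

Worked on this pair: a move of 0.3 kcal/mol, within the 1.2 kcal/mol that eight of ten keep; the order of the two holds, with the methoxycarbonyl member the lower at B3LYP/def2-SVP as at B3LYP-D3(BJ)/def2-SVP.

How often such an estimate holds was counted on some computed cases of the class; for further cases it may hold less often.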